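`COC(=O)C[C@@:1]1(C)[CH2:6][C:9](=O)[O:5]1`

C6-C9, C1-O5, C6-C1 and O5-C9 are the bonds to track in `COC(=O)C[C@@:1]1(C)[CH2:6][C:9](=O)[O:5]1>>COC(=O)C[C:1](C)=[CH2:6].O=[C:9]=[O:5]`. The step drawn here, read from left to right, is a loss of carbon dioxide from a beta-lactone ([2+2] cycloreversion to an alkene).

Left side: one neutral molecule, `COC(=O)C[C@@:1]1(C)[CH2:6][C:9](=O)[O:5]1`, built around a four-membered ring of C1, C6, C9 and O5. Going round the ring, C1 is joined to C6, C6 to C9, C9 to O5, and O5 back to C1. C9 is the carbonyl carbon of the ring ester, so it carries a doubly bonded oxygen outside the ring, and O5 is the ring oxygen. C6 is a plain methylene with two hydrogens. C1 bears no hydrogen: its neighbours are O5, C6, a methyl group and a methylene that leads on to a methyl ester. C1 is also the one stereocentre as drawn. None of the atoms of that side chain carries a label, and none of its bonds is on my list of changes.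

Now the changes. C6-C9 breaks. C1-O5 breaks. These two bonds lie opposite each other in the ring, and losing both leaves two separate molecules. The two remaining ring bonds stay in place, and each gains order: C6-C1 rises to a double bond, and O5-C9 rises to a double bond. No atom takes on a new bonding partner, and no hydrogen moves.

Right side: the alkene `[CH2:6]=[C:1](C)CC(=O)OC` and carbon dioxide, `O=[C:9]=[O:5]`. What is new in the alkene is the terminal double bond, with C6 now a methylene end and C1 bearing the methyl group and the ester side chain, no longer a stereocentre. What is new at C9 is a second double bond, to O5, alongside the one to its original carbonyl oxygen.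

Both barriers count from the reactant at its lowest located minimum, at B3LYP-D3(BJ)/def2-SVP, with geometries and harmonic frequencies of that level, as an ideal gas at 298.15 K and 1 atm; in this class one molecule passes through the saddle point. Added here are the changes in zero-point energy and thermal enthalpy and the entropy term, which is minus the temperature times the change in entropy. A correction of -2.3 kcal/mol leads from 33.4 kcal/mol in electronic energy to 31.1 kcal/mol in free energy. By itself the entropy term is -0.4 kcal/mol: on one molecule's way to the saddle point, translation and nearly all rotation stay as they were. Four in five of 170 counted reactions of the class show a correction from -3.4 kcal/mol to -2.3 kcal/mol, median -2.9 kcal/mol; here it lies at the upper end of that range. Among these reactions a correction of -2.9 kcal/mol brought the electronic barrier to the one in free energy, within a margin of 0.6 kcal/mol, in at least four cases in five. Here: 30.5 kcal/mol with the median correction, 31.1 kcal/mol by the calculation: 0.6 kcal/mol apart, inside the margin.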